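Which groups sit on the reacting atoms can be read from the reaction as drawn, `[BH3-:3][NH3+:8].C/[N:7]=[CH:6]/c1cccc(Cl)c1>>[BH2:3][NH2:8].C[NH:7][CH2:6]c1cccc(Cl)c1`. As drawn, from left to right, this step is a transfer of two hydrogens from an amine borane to an imine. In the amine borane `[BH3-:3][NH3+:8]`, B3 and N8 are joined by a single bond and carry hydrogen alone: three hydrogens on B3, H3 among them, and three on N8, H8 among them. As drawn, B3 has a formal negative charge and N8 a formal positive one. In the imine `C/[N:7]=[CH:6]/c1cccc(Cl)c1`, N7 and C6 share the double bond. N7 bears a methyl group and no hydrogen. C6 bears one hydrogen and a benzene ring, and the ring carries a chlorine atom meta to the carbon attached to C6. H8 and H3 stand on neighbouring atoms, and N7 and C6, the atoms that receive them, are neighbours as well. H8-N8 breaks and H8-N7 forms, so the hydrogen on nitrogen passes to the imine nitrogen. B3-H3 breaks and H3-C6 forms, so the hydrogen on boron passes to the imine carbon. Two bonds form and two break, and C6-N7 drops to a single bond. The methyl group, the ring and its chlorine atom keep their bonds, as do the other hydrogens on B3 and N8. New on the right are the secondary amine `C[NH:7][CH2:6]c1cccc(Cl)c1`, whose N7 now bears the former H8 and whose C6 now bears the former H3 as its second hydrogen, and `[BH2:3][NH2:8]`, with two hydrogens each on B3 and N8 and no formal charge on either atom. Counted from the separated molecules: electronic energies, gas phase, geometries from B3LYP-D3(BJ)/def2-SVP throughout. This step's barrier is 6.8 kcal/mol at B3LYP-D3(BJ)/def2-SVP and 10.9 kcal/mol at B3LYP-D3(BJ)/def2-TZVP: it moves by +4.1 kcal/mol. Among the 44 steps of its class computed alike the median move is +4.4 kcal/mol; between +4.1 kcal/mol and +5.1 kcal/mol lie eight of ten: this step lies at the lower edge of that span. Add the class's median to a barrier at B3LYP-D3(BJ)/def2-SVP: in eight of ten or more of these steps the sum lay within 0.7 kcal/mol of the barrier at B3LYP-D3(BJ)/def2-TZVP; on a next step of the class allow for as much. On this step itself 6.8 kcal/mol with the median added gives 11.2 kcal/mol, 0.3 kcal/mol from the 10.9 kcal/mol at B3LYP-D3(BJ)/def2-TZVP: within that allowance.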